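A: The forecaster's first thought on seeing `C[O:1][C@H:3](N)[CH2:6][OH:4]` and `C[O:1][CH2:6][C@H:3](N)[OH:4]` was that the two oxygen substituents should trade places across one carbon-carbon bond in a single event. The methoxy oxygen O1 leaves C3 and goes to C6. The hydroxyl oxygen O4 leaves C6 and goes to C3.

B: And the reacting atoms make a ring of four at the saddle point. What did it build on that?

A: The forecaster pictured both oxygens bridging the two carbons at once, with every partial bond expected to be stretched and weak. It reasoned that saturated carbons would get no help from a pi system, and that no ionic or open-shell shortcut would be open. A costly climb was expected, above what a proton transfer or a carbonyl addition should ask.

B: Did the substituents enter into it?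

A: Yes. The forecaster reasoned that the amino group on C3 could feed electron density into that carbon as the methoxy oxygen departs. The departing contact of O1 was expected to be stretched further than its arriving contact at the carbon that carries no such group.

B: And the position of the saddle point?

A: The forecaster judged the two isomers to be close in energy, since each should keep one carbon bearing both nitrogen and oxygen. With no pull either way, it expected a saddle point about midway.

B: Then the geometry. Where does O1 stand relative to the carbon it leaves?

A: The optimised structures have C3-O1 measuring 1.42 Å at the reactant end of the path and C3-O1 measuring 2.19 Å at the transition state. On that distance, the forecast of 2.10 Å for C3-O1 came out 0.09 Å too short, which counts as a hit.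

B: And toward the carbon it is heading for?

A: There the saddle point shows C6-O1 measuring 1.89 Å, against C6-O1 measuring 1.40 Å at the product end of the path. The blind forecast of 2.00 Å for C6-O1 at the transition state came out 0.11 Å too long, which counts as a hit.

B: Lengths are one gauge. How far have the bonds themselves changed?

A: A convention is needed here: by bond order is meant the Wiberg bond order in the IAO basis, by charge the IAO charge, at B3LYP-D3(BJ)/def2-SVP. On that scale C3-O1 stands at 83% of its change in bond order at the transition state, and C6-O1 stands at 39% of its change in bond order.

B: And the hydroxyl side?

A: C6-O4 stands at 56% of its change in bond order, and C3-O4 stands at 24% of its change in bond order. Over the whole ring, the four forming and breaking bonds have made 51% of their change in bond order on average.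

B: Which bears on where the saddle point lies.

A: As to its place on the path, the blind forecast that the transition state would be central holds: this is a central transition state.

B: How do the two ends compare in energy?

A: For the energies, the level is ωB97M-V/def2-TZVP//B3LYP-D3(BJ)/def2-SVP in the gas phase and the energies are given in electronic energy, unless something else is named; a barrier is counted from the minimum at the reactant end of the path. The calculation finds a 0.9 kcal/mol reaction energy in electronic energy between the minima at the two ends of the path at ωB97M-V/def2-TZVP//B3LYP-D3(BJ)/def2-SVP in the gas phase.

B: That leaves the height of the climb.

A: The exchange comes with a barrier of 78.3 kcal/mol in electronic energy above the minimum at the reactant end of the path at ωB97M-V/def2-TZVP//B3LYP-D3(BJ)/def2-SVP in the gas phase. Against this value, the blind forecast of 58.0 kcal/mol for the barrier in electronic energy above the minimum at the reactant end of the path at ωB97M-V/def2-TZVP//B3LYP-D3(BJ)/def2-SVP in the gas phase came out 20.3 kcal/mol too low.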